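The reactant `[H]/N=C(\N=C/O)C(N)N` carries its reacting atoms as in `[H]/N=[C:1](\[N:6]=[CH:4]/O)[CH:9](N)[NH2:7]`. C1 is an amidine-type carbon: it bears an imino nitrogen outside the reacting set, the nitrogen N6, and the carbon C9. N6 is doubly bonded to C4, and C4 holds a hydroxyl group and one hydrogen. C9 holds two amino groups, one of them N7 with the hydrogen H7. Counting H7, N7, C9, C1, N6 and C4 gives a ring of six atoms.

Which bonds must change? The products are `[H]/[N:7]=[CH:9]/N` and `N=[C:1]=[N:6][CH2:4]O`. C9-C1 breaks and the molecule falls into two fragments. N7-H7 breaks and C4-H7 forms, so the hydrogen moves from nitrogen to carbon. C9-N7 rises to a double bond, C1-N6 rises to a double bond, and C4-N6 drops to a single bond.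

What would one expect from the structures alone? The forecaster reasoned that the cost should lie mainly in the carbon-carbon cleavage. It reasoned that the nitrogens flanking C1 and the two amino groups on C9 should ease a polarised cleavage, so that this bond would go ahead of the hydrogen shift. The forecaster thought that moving a hydrogen from nitrogen to a weakly basic carbon should be unfavourable, and that this should keep the barrier above that of a simple proton relay. The forecaster expected a late transition state, since the carbon-carbon bond should be largely gone and the hydrogen displaced when the new double bonds arise. Within the hydrogen shift, N7-H7 was expected to stretch before C4-H7 forms. The forecaster concluded that such a staggered course should give a path in two stages.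

Two conventions are needed for the walk along the path. For the energies, the level is B3LYP-D3(BJ)/def2-SVP in the gas phase and the energies are given in electronic energy, unless something else is named; a barrier is counted from the minimum at the reactant end of the path. For the bonds, the charges are IAO charges and the bond orders are of Wiberg's kind, in the IAO basis.

Where do the atoms stand at the start of the stretch? The thing to look at is the distance from H7 to its receiving carbon, beside the carbon-carbon bond: at 3% of the stretch of the path in which the bonds change the electronic energy at B3LYP-D3(BJ)/def2-SVP in the gas phase is 17.3 kcal/mol above the minimum at the reactant end of the path, with C4-H7 at 2.24 Å (bond order 0.01), N7-H7 at 1.02 Å (0.91), C9-C1 at 1.74 Å (0.77).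

What does the ring look like in the middle of the stretch? The same three bonds are the ones to watch, and the calculation gives that at 51% of that stretch the energy is 42.1 kcal/mol, with C4-H7 at 1.77 Å (bond order 0.13), N7-H7 at 1.07 Å (0.77), C9-C1 at 2.21 Å (0.32).

Where is the top? By the calculation, the transition state comes at 59% of the stretch of the path in which the bonds change. On the position: the blind forecast that the transition state would be late does not hold: judged by how far the bond changes have come, the transition state is central.

Do the bonds change one after the other? The calculation finds that along the path C9-C1 changes before C4-H7, and along the path N7-H7 lags behind C9-C1. On the two bonds of the hydrogen: the blind forecast that N7-H7 would change before C4-H7 along the path stays open: the calculation does not settle it. On the shape of the path: the forecast that the path would run in two stages does not hold: the path has a single stage.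

How high is the climb? The calculation gives a 43.2 kcal/mol barrier in electronic energy above the minimum at the reactant end of the path at B3LYP-D3(BJ)/def2-SVP in the gas phase. On the same geometries it gives a 54.9 kcal/mol barrier in electronic energy above the minimum at the reactant end of the path at ωB97M-V/def2-TZVP//B3LYP-D3(BJ)/def2-SVP in the gas phase. On the height: the blind forecast of 36.0 kcal/mol for the barrier in electronic energy above the minimum at the reactant end of the path at B3LYP-D3(BJ)/def2-SVP in the gas phase lies 7.2 kcal/mol under the calculated value.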